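`COC(=O)Oc1ccc[c:3]([O:7]/[C:2](C)=[N:1]/C)c1>>COC(=O)Oc1ccc[c:3]([N:1](C)[C:2](C)=[O:7])c1`

`COC(=O)c1ccc[c:3]([O:7]/[C:2](C)=[N:1]/C)c1>>COC(=O)c1ccc[c:3]([N:1](C)[C:2](C)=[O:7])c1`

The two reactions drawn here belong to one class: read from left to right, each is a Chapman rearrangement.

The single change between the two structures is one oxygen atom: the methoxycarbonyloxy member has its carbonyl carbon joined to the benzene ring through an oxygen atom, and the methoxycarbonyl member has that carbon bonded straight to a ring carbon. Each reactant is an aryl imidate. Ring carbon C3 bears O7, and O7 is bonded to C2. C2 carries a methyl group and is double-bonded to N1, which carries a methyl group of its own.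

In both reactions the aryl ring passes from oxygen to nitrogen: C3-N1 forms and C3-O7 breaks. In the same step, O7-C2 rises to a double bond and C2-N1 drops to a single bond. The methyl groups stay on C2 and N1.

The changed group stands on none of the atoms that gain or lose a bond, and on no atom next to one. It sits further off, meta to C3, with one ring carbon between C3 and the ring carbon that bears it. Its own atoms carry no labels, and it is drawn alike in reactant and product.

The products are tertiary amides. In each, N1 bears the aryl ring, its methyl group and C2, and C2 is double-bonded to O7.

The barriers are given in electronic energy, in the gas phase; the two barriers have the same kind of zero: the reactant at its lowest located minimum; which barrier is the lower is said only for gaps over 1.0 kcal/mol; no structure is optimised anew for either level: the geometries are those of B3LYP-D3(BJ)/def2-SVP.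

The methoxycarbonyloxy member's barrier stands at 41.7 kcal/mol and the methoxycarbonyl member's at 43.1 kcal/mol at M06-2X/def2-TZVP; the methoxycarbonyloxy member's is the lower by 1.4 kcal/mol.

The barriers at ωB97M-V/def2-TZVP are 38.6 kcal/mol for the methoxycarbonyloxy member and 40.4 kcal/mol for the methoxycarbonyl member: the methoxycarbonyloxy member has the lower barrier, by 1.8 kcal/mol.

The barriers move by -3.1 kcal/mol for the methoxycarbonyloxy member and by -2.7 kcal/mol for the methoxycarbonyl member between M06-2X/def2-TZVP and ωB97M-V/def2-TZVP; the methoxycarbonyl member's barrier less the methoxycarbonyloxy member's makes a gap of +1.4 kcal/mol before the change and of +1.8 kcal/mol after, a move of 0.4 kcal/mol.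

Among 178 counted pairs that 132 reactions of the class form, a single barrier moves by a median of 3.0 kcal/mol, the gap of a pair by a median of 0.3 kcal/mol, signs left aside; eight of ten gaps stay within 0.5 kcal/mol; 97 of the pairs have a gap that is called at M06-2X/def2-TZVP: at ωB97M-V/def2-TZVP the order is kept in 88 of these, turned round in none and too close to call in 9; this pair is one of those counted.

Should a further pair of this class come up, carry the gap over from M06-2X/def2-TZVP to ωB97M-V/def2-TZVP unchanged and allow 0.5 kcal/mol, which covers eight cases of ten; a barrier by itself moves by 3.0 kcal/mol in the median, at least twice as far as a gap (0.3 kcal/mol); how true either level is lies outside these numbers.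

This pair's gap moves by 0.4 kcal/mol, within the allowance of 0.5 kcal/mol; the pair's order holds: the methoxycarbonyloxy member has the lower barrier at M06-2X/def2-TZVP and at ωB97M-V/def2-TZVP.

How often such an estimate holds was counted on some computed cases of the class; for further cases it may hold less often.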